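Take the two drawings side by side. In `C[C:3](=[CH2:2])[C:7](F)=[CH2:8].C/[N:5]=[CH:4]/C1CC1>>C[C:3]1=[C:7](F)[CH2:8][N:5](C)[C@H:4](C2CC2)[CH2:2]1` the diene carries a methyl group on C3 and a fluorine on C7, its ends C2 and C8 are plain methylene groups, and the partner has a methyl group on N5 and a cyclopropyl group on C4. In `C[C:3](=[CH2:2])[C:7](F)=[CH2:8].CCC/[CH:4]=[N:5]/C>>CCC[C@@H:4]1[CH2:2][C:3](C)=[C:7](F)[CH2:8][N:5]1C` all of that stands again, and one thing is different: the group on C4 is a propyl chain. What must happen in both? C2-C4 and C8-N5 form, C4-N5 drops to a single bond, C2-C3 and C7-C8 drop to single bonds, C3-C7 rises to a double bond, and a six-membered ring closes. So where does the change sit? Directly on C4, an atom that gains a new bond.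

What should that swap do to the barrier? The forecaster reasoned that both groups were simple saturated alkyl groups. It argued that the cyclopropyl ring might nudge the barrier up through conjugation with the carbon-nitrogen double bond. It thought as well that the ring might nudge the barrier down by easing positive character on C4. The forecaster expected these two small effects to pull against each other. It concluded that the two barriers would sit almost on top of each other, with a very narrow gap between them.

Unless something else is named, barriers are counted from the separated molecules and given in electronic energy, in the gas phase, at ωB97M-V/def2-TZVP//B3LYP-D3(BJ)/def2-SVP. The blind forecast that the two barriers would come out about the same does not hold: the barrier in electronic energy above the separated molecules at ωB97M-V/def2-TZVP//B3LYP-D3(BJ)/def2-SVP in the gas phase for the cyclopropyl member, 30.2 kcal/mol, is higher than that for the propyl member, 29.1 kcal/mol. On the spacing of the pair, the blind forecast of 0.4 kcal/mol for the gap between the two barriers in electronic energy above the separated molecules at ωB97M-V/def2-TZVP//B3LYP-D3(BJ)/def2-SVP in the gas phase came out 0.7 kcal/mol too small. In the calculation, the barrier in electronic energy above the separated molecules at ωB97M-V/def2-TZVP//B3LYP-D3(BJ)/def2-SVP in the gas phase of the propyl member lies 1.1 kcal/mol below that of the cyclopropyl member.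

Now you look at the transition states. Both are endo, and in each the reacting atoms form a ring of six atoms. By bond order is meant the Wiberg bond order in the IAO basis, by charge the IAO charge, at B3LYP-D3(BJ)/def2-SVP. Take the new bonds one at a time, beginning at the carbon that bears the group. How long is C2-C4? The optimised structures have 2.18 Å for C2-C4 and 2.04 Å for C8-N5 at the transition state of the cyclopropyl member, against 2.16 Å for C2-C4 and 2.08 Å for C8-N5 at the transition state of the propyl member. The two members are about the same in the C2-C4 distance, the charge on C2, the charge on C8, the charge on C4 and the charge on N5, all at the transition state.

And C8-N5, the new bond at the nitrogen? C8-N5 at the transition state of the propyl member, 2.08 Å, is longer than that bond at the transition state of the cyclopropyl member, 2.04 Å. How evenly do the two new bonds come along in each member? C8-N5 and C2-C4 are about equally far along at the transition state of the cyclopropyl member, and C8-N5 and C2-C4 are about equally far along at the transition state of the propyl member. Where on the path do you stand at that point? The transition state is central in both members.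

Where does the step end? The reaction energy in electronic energy between the separate, relaxed molecules of the two sides at ωB97M-V/def2-TZVP//B3LYP-D3(BJ)/def2-SVP in the gas phase for the cyclopropyl member, -31.4 kcal/mol, is higher than that for the propyl member, -32.7 kcal/mol. One more comparison closes the case: the barrier in electronic energy above the separated molecules at B3LYP-D3(BJ)/def2-SVP in the gas phase for the cyclopropyl member, 23.4 kcal/mol, and that for the propyl member, 22.7 kcal/mol, are about the same.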